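Question: for the endo cycloaddition `CO[c:5]1[cH:6][cH:3]o[cH:8]1.O=[N+]([O-])[CH:4]=[CH2:7]>>CO[C:5]1=[CH:6][C@@H:3]2O[C@H:8]1[CH2:7][C@@H:4]2[N+](=O)[O-]`, how high is the barrier, how long are the two forming bonds at the transition state, and where on the path does that transition state lie?

The forecaster could see the drawn structures, the list of bonds that change, the level of theory and the medium; no calculated number was available to it. What anyone can read off the drawing is this. A five-membered ring with one oxygen carries a methoxy group on C5, and its two carbons next to the ring oxygen are C3 and C8. The other molecule is an alkene whose carbon C4 bears a nitro group, while C7 is a plain methylene end. To fix the names, partner A is `CO[c:5]1[cH:6][cH:3]o[cH:8]1`, which bears C3, C5, C6 and C8, and partner B is `[CH2:7]=[CH:4][N+](=O)[O-]`, which bears C4 and C7. C3-C4 forms and C8-C7 forms, so a bicyclic product with an oxygen bridge results. The reacting atoms make a ring of six atoms at the transition state.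

The forecaster reasoned that the ring of the methoxy compound would resist being used as a diene, and that this should make the barrier higher than for an open-chain diene. It reasoned further that the methoxy group would push electron density into the ring and that the nitro group would pull density out of the alkene. The forecaster concluded that such a pairing should keep the barrier moderate. On the two new bonds, the forecaster thought that the nitro group would make the methylene end of the alkene the electrophilic site. The bond to that end was therefore expected to be the shorter of the two at the transition state, and the bond to the nitro-bearing carbon was expected to be the longer. On the position, the forecaster argued that the product would be only modestly favoured in energy, so that the transition state should come after considerable bond development; its guess was a central transition state.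

Now the geometry. The optimised saddle point has C8-C7 measuring 1.92 Å at the transition state. On this bond, the forecast of 2.05 Å for C8-C7 was 0.13 Å too long, which counts as a hit. The other contact appears as C3-C4 measuring 2.74 Å. The forecast of 2.65 Å for C3-C4 was 0.09 Å too short, which counts as a hit.

For the energy a convention is needed: barriers are counted from the separated molecules; unless something else is named they are given in electronic energy, in the gas phase, at ωB97M-V/def2-TZVP//B3LYP-D3(BJ)/def2-SVP. The climb comes out as a 7.7 kcal/mol barrier in electronic energy above the separated molecules at ωB97M-V/def2-TZVP//B3LYP-D3(BJ)/def2-SVP in the gas phase. Set against this value, the blind forecast of 14.0 kcal/mol for the barrier in electronic energy above the separated molecules at ωB97M-V/def2-TZVP//B3LYP-D3(BJ)/def2-SVP in the gas phase was 6.3 kcal/mol too high.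

The remaining item is the place of the transition state on the path, which is read from bond orders; bond orders are Wiberg bond orders in the IAO basis and charges are IAO charges, at B3LYP-D3(BJ)/def2-SVP. In the calculation, C8-C7 has made 54% of its change in bond order at the transition state, and C3-C4 has made 14% of its change in bond order. On average the two forming bonds stand at 34% of their change in bond order. As to the position, the blind forecast that the transition state would be central does not hold: the transition state is early.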